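`C/[CH:5]=[CH:6]/[CH2:1][O:2][CH:7]=[CH2:4]`

Six atoms make up the ring in which the bonds change: C4, C7, O2, C1, C6 and C5, and at the transition state this ring is a chair. The reactant is `C/[CH:5]=[CH:6]/[CH2:1][O:2][CH:7]=[CH2:4]`, an open-chain ether. Oxygen O2 holds two carbon arms. On one side it carries C7, which is joined by a double bond to the methylene end C4. On the other side it carries the methylene carbon C1, which is bonded to C6, and C6 is joined by a double bond to C5. C5 bears the one substituent on the reacting atoms, a methyl group; every other carbon of the six carries hydrogens alone. The chain runs from C4 through C7, O2, C1 and C6 to C5, so C4 and C5 are its two ends, and these are the atoms that meet to close the ring.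

The new carbon-carbon bond C4-C5 forms between those two ends. On the opposite side of the ring, O2-C1 breaks. C7-O2 rises to a double bond, and C1-C6 rises to a double bond as well. C4-C7 drops to a single bond, and C6-C5 drops to a single bond.

The product is `C[C@H:5]([CH2:4][CH:7]=[O:2])[CH:6]=[CH2:1]`, an open-chain aldehyde with a terminal alkene, and it has the same atoms as the reactant. C7 is now the aldehyde carbon, with O2 as its oxygen, and C4 is a methylene group between C7 and C5. The methyl group stays on C5, which also holds C4, C6 and one hydrogen, and is a stereocentre as drawn. C6 and C1 make up the vinyl group on C5, with C1 as its methylene end.

As drawn, this reaction is a Claisen-type [3,3]-sigmatropic rearrangement of an allyl vinyl or allyl aryl ether, sulfide or amine; a card of that class is counted over 55 such reactions that we have computed ourselves, each with a path that joins its two ends; all of them are computed here along the path that passes through a chair-shaped saddle point, start from a 6-substituted allyl vinyl ether, and vary in the (E) group on the end carbon of the allyl part. Energies are electronic energies at ωB97M-V/def2-TZVP//B3LYP-D3(BJ)/def2-SVP in the gas phase; a barrier counts from the minimum at the reactant end of the path. The card's median barrier is 31.7 kcal/mol, and eight of ten of its barriers lie between 31.0 kcal/mol and 32.4 kcal/mol. Tried on its own members, each left out in turn, the median of the others misses the calculated barrier by 0.4 kcal/mol on the mean; 100% of these estimates lie within two kcal/mol. Left out in its turn, this reaction is given 31.7 kcal/mol. The calculation gives a barrier of 31.8 kcal/mol. Among the card's barriers this one lies inside the span that holds eight of ten. At 0.1 kcal/mol too low, the estimate's miss is smaller than the card's mean error of 0.4 kcal/mol. At the saddle point, for C4-C5 eight of ten of the card's reactions have 2.33 Å to 2.39 Å, the card estimates 2.37 Å, and the calculation gives 2.36 Å; for O2-C1 eight of ten of the card's reactions have 1.92 Å to 2.02 Å, the card estimates 1.97 Å, and the calculation gives 1.95 Å. The saddle point is central, judged by how far the bond changes have come.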